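Start at the propyl chain of compound P, `CCCN(c1n[n:7]([CH3:3])[c:1](-[c:4]2[cH:6]c(F)c(Cl)c[c:9]2[Cl:5])[n:2]1)C(C1CC1)C1CC1`. That chain ends on an amine nitrogen, which also carries a single carbon holding two cyclopropyl rings. The amine nitrogen sits on a triazole ring, and across that ring, between N2 and N7, C1 bonds to C4 of a benzene ring. Walking around the benzene ring from C6, you pass a fluorine and then a chlorine, on the edge far from the triazole.

For compound Q, `O=c1c[c:18]([CH3:10])[n:12](-[c:17]2[c:14]([Cl:11])ccc[cH:16]2)[n:13]c1-c1nnc(Nc2cccc(C(F)(F)F)c2)s1`, start at the trifluoromethyl group on a benzene ring. An amine nitrogen with its hydrogen leads from that ring to a thiadiazole, a ring of two nitrogens, two carbons and a sulfur. The thiadiazole hangs on a pyridazinone ring, whose ketone stands next to the point of attachment, and N12 of that ring bonds to C17 of a further benzene ring.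

The origin of geometries and energies is a neural network potential named OrbMol v2.

The two moving parts share a plan: a benzene ring at one end of the axis and a ring holding nitrogens at the other. They part in the atoms of the axis itself: compound P joins carbon to carbon, with the triazole on one side, and compound Q joins a ring nitrogen to a carbon, with the pyridazinone on one side.

In each the step is a turn around the bond that joins two aromatic rings, by way of the flat form.

Take compound P first. Next to the axis of compound P, N7 bears a methyl group, N2 is bare, C9 bears a chlorine and C6 bears a hydrogen. In the flat form of compound P C9 lines up with N2, and C6 with N7. At the transition state the twist of one ring against the other of compound P comes to 0°; it is about 60° before the turn and about 70° after the turn. The dihedral angle C9-C4-C1-N7 of compound P is 180° in the transition structure. Now look at the two edges in turn. At the transition state, where C9 of compound P meets N2, Cl5···N2 is down to 2.88 Å. Where C6 of compound P passes N7, the nearest approach is H6···H3 at 2.08 Å. Then comes the frame around the axis. The angle C4-C1-N2 of compound P reads 124° in the transition structure, against 124° before the turn and 125° after the turn. C4-C1 of compound P is 1.47 Å before the turn, 1.48 Å in the transition structure and 1.48 Å after the turn.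

The potential mimics ωB97M-V in def2-TZVPD.

Compound Q gets the same walk. Of the four atoms beside the axis of compound Q, C18 bears a methyl group, N13 is bare, C14 bears a chlorine and C16 bears a hydrogen. At the saddle point C18 of compound Q faces C16 and N13 faces C14. The twist of one ring against the other of compound Q moves from about 80° through 2° at the saddle point to about 80°. The dihedral angle C18-N12-C17-C14 of compound Q measures 177° at the transition state. On the edge where C18 of compound Q faces C16, the closest contact at the transition state is H10···H16 at 1.87 Å. At the transition state, where N13 of compound Q meets C14, N13···Cl11 is down to 2.73 Å. The angle N12-C17-C14 of compound Q goes from 121° before the turn to 124° at the transition state and to 120° after the turn. N12-C17 of compound Q goes from 1.43 Å before the turn to 1.45 Å at the saddle and to 1.43 Å after the turn.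

That leaves the energy side of both turns.

Energies are gas-phase electronic energy, counted from the first minimum.

The first turn crosses a saddle point 7.7 kcal/mol above the start for compound P, and the second meets a barrier of 22.3 kcal/mol for compound Q.

Each barrier comes from one starting conformer only.

The step of compound P ends 1.4 kcal/mol above its start, leaving a return barrier of compound P of 6.3 kcal/mol.

Each molecule has a single located transition state here, and others may exist.

End minus start of compound Q is 0.1 kcal/mol, too little to call one the lower.

From compound P to compound Q the barrier goes up by 14.6 kcal/mol.

Keep the triazole and the pyridazinone, with everything they carry, in view as you read that gap.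

These are different molecules, so a gap in barrier need not come from the axis alone.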